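Let us begin with what the forecaster had in front of it: the two structures, the bonds that change, the level and the medium, and not one number from the calculation. We can put the same thing on the board: `C=C([C:8](C)=[C:1]=[CH2:9])[N:4](C)C>>C=C1[C-:8](C)[C:1](=[CH2:9])[N+:4]1(C)C`.

On the left, C8, C1 and C9 make up an allene, with C1 at its centre and C9 as a methylene end. C8 carries a methyl group and is joined to a carbon that bears a second methylene and the nitrogen N4, and N4 carries two methyl groups. On the right, N4 is bonded to C1 and drawn with a positive charge, while C8 is drawn with a negative charge. The drawing on the right holds a four-membered ring. N4-C1 forms, C1-C8 drops to a single bond, and no bond breaks.

The forecaster reasoned that the lone pair of N4 would swing onto C1. It reasoned that N4 would have to leave its conjugation with the neighbouring double bond and pyramidalize before it could bond. The forecaster thought that C1 would have to bend sharply from its linear start as the small ring closed. It expected a charge-separated species with no strong acceptor to hold the negative charge on C8. The forecaster concluded that the ring should lie above the allene in energy, and it inferred that the saddle point should be late, closer in look to the ring than to the open allene. The forecaster expected the forming bond to be clearly longer there than in the finished ring. It argued that the bending, the lost conjugation and the charge separation should all stack up in the barrier.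

Now we turn to the calculation, one item at a time. Along the reaction coordinate we find a single imaginary frequency of 520i cm-1, and the path runs in one stage. One convention for the energies on our board: unless something else is named, an energy here is an electronic energy at B3LYP-D3(BJ)/def2-SVP in the gas phase, and a barrier is counted from the minimum at the reactant end of the path.

How high is the climb? One functional gives a 35.1 kcal/mol barrier in electronic energy above the minimum at the reactant end of the path at M06-2X/def2-TZVP//B3LYP-D3(BJ)/def2-SVP in the gas phase. A second one has a 34.4 kcal/mol barrier in electronic energy above the minimum at the reactant end of the path at ωB97M-V/def2-TZVP//B3LYP-D3(BJ)/def2-SVP in the gas phase. The functional used for the geometries comes in with a 32.4 kcal/mol barrier in electronic energy above the minimum at the reactant end of the path at B3LYP-D3(BJ)/def2-SVP in the gas phase. The blind forecast of 33.0 kcal/mol for the barrier in electronic energy above the minimum at the reactant end of the path at B3LYP-D3(BJ)/def2-SVP in the gas phase came out 0.6 kcal/mol too high, which counts as a hit. Next comes a reaction energy of 23.2 kcal/mol in electronic energy between the minima at the two ends of the path at B3LYP-D3(BJ)/def2-SVP in the gas phase.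

The new bond is the next thing to look at. We write down N4-C1 measuring 1.53 Å at the product end of the path. Beside it we set N4-C1 measuring 1.84 Å at the transition state. The forecast of 1.90 Å for N4-C1 came out 0.06 Å too long, which counts as a hit.

How far have the electrons and the bonds moved? For that question, by bond order is meant the Wiberg bond order in the IAO basis, by charge the IAO charge. On the nitrogen we compare -0.19 e on N4 at the reactant end of the path with -0.05 e on N4 at the transition state. For its partner we compare 0.02 e on C1 at the reactant end of the path with 0.12 e on C1 at the transition state. The three changing bonds then show a bond order of 0.52 for N4-C1, a bond order of 1.47 for C1-C8 and a bond order of 1.71 for C1-C9. N4-C1 stands at 60% of its change in bond order. The blind forecast that the transition state would be late does not hold: the saddle point is central.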